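`[CH2:7]=[O+:6][O-:2].C[C:3](C)=[CH:5]C=O`

Two bonds have to be made, C7-C3 and O2-C5, in the reaction `[CH2:7]=[O+:6][O-:2].C[C:3](C)=[CH:5]C=O>>C[C:3]1(C)[CH2:7][O:6][O:2][C@@H:5]1C=O`. The step drawn here, read from left to right, is a 1,3-dipolar cycloaddition of a carbonyl oxide to an alkene. On the left stand two molecules. The carbonyl oxide `[CH2:7]=[O+:6][O-:2]` is a three-atom chain: C7 is a methylene end, double-bonded to O6, which bears the formal positive charge, and O2 is the terminal oxygen with the formal negative charge. The alkene `C[C:3](C)=[CH:5]C=O` is an aldehyde: C3 carries two methyl groups, and C5 carries one hydrogen and the formyl group. On the right stands one molecule, `C[C:3]1(C)[CH2:7][O:6][O:2][C@@H:5]1C=O`, a five-membered ring of C3, C7, O6, O2 and C5 with no formal charges. C7-O6 drops to a single bond, and C3-C5 drops to a single bond. In the product, C3 is bonded to four carbon atoms, and C5 is drawn as a stereocentre of defined configuration. The comparison is of electronic energies in the gas phase; a reaction energy is the difference between the separate, relaxed molecules of the two sides; the two levels differ in how the energy is computed, not in the structures: the geometries are those of B3LYP-D3(BJ)/def2-SVP. For this step the calculation gives a reaction energy of -53.8 kcal/mol at B3LYP/def2-SVP and of -59.7 kcal/mol at B3LYP-D3(BJ)/def2-SVP: a shift of -5.9 kcal/mol. Among the 241 steps counted for this class, the same change of level shifts the reaction energy by -5.2 kcal/mol in the median, by -6.5 kcal/mol to -4.5 kcal/mol in eight of ten; among those counted, this step lies inside that span. As to a further step of the class, its reaction energy at B3LYP/def2-SVP less 5.2 kcal/mol stands for the one at B3LYP-D3(BJ)/def2-SVP, usually to within 1.3 kcal/mol, as far as that span reaches from the median; it is the shift's spread that the margin measures: how near either level comes to the true value is another matter. Applied to this step, the rule turns -53.8 kcal/mol into -59.0 kcal/mol (less 5.2 kcal/mol), where B3LYP-D3(BJ)/def2-SVP gives -59.7 kcal/mol; the two values lie 0.7 kcal/mol apart, inside the margin.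

How often such an estimate holds was counted on some computed cases of the class; for further cases it may hold less often.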